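Look at the board, class, and take the step from the drawn structures alone: `Oc1ccc(cc1OC)-c1c2c(C)nn(c2[n:8]cc1)-c1ccc(F)cc1.[CH3:4][Br:2]>>c1(ccc(cc1)-n1c2c(c(n1)C)c(-c1cc(c(cc1)O)OC)cc[n+:8]2[CH3:4])F.[Br-:2]`. The forecaster thought that the lone pair on N8 should attack C4 from the back. Bromide should then leave through an inverted methyl group. The drawing shows a substitution of halide by the ring nitrogen of a pyridine-type ring.

On the left of the arrow you see two neutral molecules; on the right you see a cation and a bromide anion. What should that cost? The forecaster reasoned that poorly supported charge separation would make the transition state costly.

How good a nucleophile should N8 be? The forecaster judged it close to a simple pyridine, or slightly weaker. The forecaster argued that the neighbouring pyrazole ring would donate some electron density, while the extra ring nitrogen and the fluorophenyl group would withdraw it. The aryl group on the adjacent pyrazole nitrogen was expected to twist and hinder the approach a little. The forecaster assumed that attack in the ring plane on a small methyl group would keep that penalty minor, and it reasoned that delocalisation of the positive charge over the ring system would give some energy back.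

And the transition state itself? The forecaster concluded that weak support for the charge would demand a long stretch of the carbon-bromine bond. It expected the forming N8-C4 bond to stay clearly longer than in the product.

Now to the calculation. Behind both geometries and energies stands a neural network potential, OrbMol v2. For everything that comes next, the zero is the separated molecules, in gas-phase electronic energy, except where stated.

How high is the climb? You read a barrier of 29.5 kcal/mol in the calculation. The blind guess of 24.0 kcal/mol for the barrier turned out 5.5 kcal/mol too low. The path began from one starting conformer.

How far have the two bonds changed at the transition state? GFN2-xTB provided the Wiberg bond orders and the charges. There you find N8-C4 with a bond order of 0.41 in the transition state beside C4-Br2 with a bond order of 0.53.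

Now take the carbon-bromine bond, C4-Br2, the bond that breaks. The computed structures give C4-Br2 at 1.94 Å at the reactant end of the path and C4-Br2 at 2.51 Å in the transition structure. The guess of 2.45 Å for C4-Br2 was 0.06 Å too short.

What of the new bond? N8-C4 forms in the product. The optimised geometries show an N8-C4 length of 1.49 Å at the end of the path and N8-C4 at 1.91 Å in the transition state. The guess of 2.05 Å for N8-C4 proved 0.14 Å too long. The potential was built to copy ωB97M-V/def2-TZVPD.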